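How high is the pass between the two molecules below and the ring they end up in? Here is the step as drawn: `COc1ccc([C:8]#[N+:9][CH2-:7])cc1.C[N:5]=[CH2:4]>>COc1ccc([C:8]2=[N:9][CH2:7][N:5](C)[CH2:4]2)cc1`.

As drawn, from left to right, this step is a 1,3-dipolar cycloaddition of a nitrile ylide to an imine.

Partner A is `[CH2-:7][N+:9]#[C:8]c1ccc(OC)cc1`, which bears C7, C8 and N9, and partner B is `[CH2:4]=[N:5]C`, which bears C4 and N5.

Start with what the drawing tells you. In partner A, C8 carries a benzene ring with a methoxy group at the opposite ring position, and C8 is bonded to N9, which is bonded in turn to the methylene end C7. N9 bears a formal positive charge, C7 a formal negative one. In partner B, the methylene end C4 is doubly bonded to N5, and N5 bears a methyl group. Now look at the product: it holds a five-membered ring. What has to happen to get there? C8-C4 forms, C7-N5 forms, C8-N9 drops from a triple to a double bond, and C4-N5 drops to a single bond.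

Is there an intermediate on the way to the ring, or does a single path lead there? The path runs in one stage, and along the path C8-C4 and C7-N5 change together.

What do you see at the saddle point? The optimised structure has lengths of 2.30 Å for C8-C4 and 2.40 Å for C7-N5 at the transition state. Compare the finished ring, which has C8-C4 at 1.52 Å at the product end of the path and C7-N5 at 1.46 Å.

How far has the change gone? The bond orders are of Wiberg's kind, in the IAO basis and the charges are IAO charges, at B3LYP-D3(BJ)/def2-SVP. The two forming bonds have made 26% of their change in bond order on average at the transition state, and the transition state is early. Inside the partners, the same structure shows a bond order of 1.69 for C4-N5 at the transition state and a bond order of 1.52 for C7-N9.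

Which partner gives electrons? Pair the frontier orbitals across the two molecules: the gap from the HOMO of partner B to the LUMO of partner A at B3LYP-D3(BJ)/def2-SVP, 5.7 eV, is larger than the gap from the HOMO of partner A to the LUMO of partner B at B3LYP-D3(BJ)/def2-SVP, 5.0 eV. Next, take the two atoms that meet in C7-N5. C7 runs from -0.28 e on C7 at the reactant end of the path to -0.18 e on C7 at the transition state. N5 runs from -0.24 e on N5 at the reactant end of the path to -0.32 e on N5 at the transition state.

Now the energy. What follows is free energy (low modes after Grimme, 1 M) at ωB97X-D/def2-TZVP on geometries from B3LYP-D3(BJ)/def2-SVP in the gas phase, with each barrier counted from the complex of the two partners, wherever nothing else is named. So how high is the pass? The calculation finds a barrier of 12.7 kcal/mol above the complex of the two partners, in free energy (low modes after Grimme, 1 M) at ωB97X-D/def2-TZVP//B3LYP-D3(BJ)/def2-SVP in the gas phase.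

What does it cost to bend each partner into shape? In the computed structures, the electronic distortion energy of partner B at B3LYP-D3(BJ)/def2-SVP in the gas phase, 4.9 kcal/mol, is smaller than that of partner A, 11.2 kcal/mol. With the partners in contact, the 11.2 kcal/mol of electronic energy to distort partner A, the 4.9 kcal/mol of electronic energy to distort partner B and the electronic interaction energy of -13.7 kcal/mol between them add up to the barrier of 2.4 kcal/mol in electronic energy above the separated molecules at B3LYP-D3(BJ)/def2-SVP in the gas phase.

And where does the step end? The calculation closes it with a -55.7 kcal/mol reaction energy between the minima at the two ends of the path, in free energy (low modes after Grimme, 1 M) at ωB97X-D/def2-TZVP//B3LYP-D3(BJ)/def2-SVP in the gas phase.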